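`C/[C:3](CC#N)=[S+:4]\[O-:1].C[C:8]#[C:6]Br>>C[C@@:3]1(CC#N)[S:4][O:1][C:6](Br)=[C:8]1C`

`C/[C:3](C1CC1)=[S+:4]\[O-:1].C[C:8]#[C:6]Br>>C[C@@:3]1(C2CC2)[S:4][O:1][C:6](Br)=[C:8]1C`

One class holds both reactions shown: taken from left to right as drawn, either one is a 1,3-dipolar cycloaddition of a sulfine (a thiocarbonyl oxide) to an alkyne.

Only the group on C3 differs between the two reactions: a cyanomethyl group in the cyanomethyl member, a cyclopropyl group in the cyclopropyl member. In the cyanomethyl member that group is a methylene carbon on C3 carrying a cyano group; in the cyclopropyl member it is a three-membered carbon ring joined to C3 through one ring carbon. Left-hand side of each: two separate molecules. One is a sulfine, with C3 double-bonded to S4, a formal plus charge on S4, a formal minus charge on O1, and a methyl group and the varied group on C3. The other, in both members, is an alkyne, C8 triple-bonded to C6, with a methyl group on C8 and bromine on C6. Right-hand side of each: one molecule, a five-membered ring running C3, S4, O1, C6, C8 and back to C3. New bonds: C3-C8 and O1-C6. C3-S4 drops to a single bond, C8-C6 goes from triple to double, and the formal charges on S4 and O1 are gone. On both sides the varied group sits directly on C3, an atom whose bonds change; on the right-hand side C3 is a drawn stereocentre in the ring, bonded to S4 and C8.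

Which member has the lower, that is the more negative, reaction energy is said only for differences above 1.0 kcal/mol; only the level changes; the reaction energies stay electronic and in the gas phase; for both members the reaction energy is taken between the separate, relaxed molecules of the two sides, right-hand side less left-hand side; the structures of reactants and products were optimised once, at B3LYP-D3(BJ)/def2-SVP, and both levels use them.

At B3LYP/def2-SVP the cyanomethyl member shows a reaction energy of -52.6 kcal/mol, the cyclopropyl member one of -51.3 kcal/mol; the difference comes to 1.3 kcal/mol, and the lower value belongs to the cyanomethyl member.

The cyanomethyl member has a reaction energy of -62.4 kcal/mol at B3LYP-D3(BJ)/def2-SVP, the cyclopropyl member one of -61.3 kcal/mol, so that the cyanomethyl member lies 1.1 kcal/mol lower.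

Subtracting the cyanomethyl member's reaction energy from the cyclopropyl member's gives the energy of a formal exchange: the cyclopropyl member's reaction forwards, the cyanomethyl member's backwards.

As the level changes, the cyanomethyl member's reaction energy shifts by -9.8 kcal/mol, the cyclopropyl member's by -10.0 kcal/mol; the difference was +1.3 kcal/mol and becomes +1.1 kcal/mol: a change of 0.2 kcal/mol.

Within the class (566 counted pairs from 461 reactions), 0.7 kcal/mol is the median size of a difference's change, 8.4 kcal/mol that of a reaction energy's shift; in eight pairs out of ten the change is 1.3 kcal/mol or less; 429 pairs can be ranked at B3LYP/def2-SVP, and at B3LYP-D3(BJ)/def2-SVP the ranking is unchanged in 390, reversed in 1 and lost, as too close, in 38; that count includes this pair.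

Looking ahead to the next pair of this class, take the difference as it stands at B3LYP/def2-SVP and use that value at B3LYP-D3(BJ)/def2-SVP: eight pairs out of ten stay within 1.3 kcal/mol; the ranking is kept in 390 of 429 ranked pairs; the 0.7 kcal/mol of a difference compares with 8.4 kcal/mol for a reaction energy on its own: at least double; the 1.3 kcal/mol reflects how the differences scatter, not how accurate either level is.

In this pair the difference changes by 0.2 kcal/mol, within the rule's 1.3 kcal/mol; the ranking is the same both times: the cyanomethyl member lies lower at B3LYP/def2-SVP and at B3LYP-D3(BJ)/def2-SVP.

How often such an estimate holds was counted on some computed cases of the class; for further cases it may hold less often.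

The def2-SVP basis is too small for the bonds of oxidised sulfur. With the geometries unchanged, a better level, ωB97M-V/def2-TZVP, gives reaction energies of -52.8 kcal/mol for the cyanomethyl member and -51.7 kcal/mol for the cyclopropyl member.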